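`CO[C:8](=O)[C@@:9]1(C)[CH:3]=[CH:5][C:7](c2cc(F)cc(F)c2)=[CH:6]1>>CO[C:8](=O)[C@H:6]1[C:9](C)=[CH:3][CH:5]=[C:7]1c1cc(F)cc(F)c1`

`CO[C:8](=O)[C@:9]1(C)[CH:3]=[CH:5][C:7](c2ccc(F)cc2)=[CH:6]1>>CO[C:8](=O)[C@@H:6]1[C:9](C)=[CH:3][CH:5]=[C:7]1c1ccc(F)cc1`

One class holds both reactions shown: taken from left to right as drawn, either one is a [1,5]-sigmatropic shift of an acyl group around a cyclopentadiene ring.

The single change between the two structures is the group on C7: a phenyl ring with fluorine at both meta positions in the 3,5-difluorophenyl member, and a phenyl ring with fluorine at the para position in the 4-fluorophenyl member. The left-hand side of each reaction is a cyclopentadiene ring of the five carbons C9, C3, C5, C7 and C6, in which the saturated ring atom C9 bears a methyl group and the methyl ester group, attached through its carbonyl carbon C8. The right-hand side is an isomeric cyclopentadiene whose saturated ring atom is C6, which bears a hydrogen and the ester group. In both reactions the right-hand side has the C8-C6 bond, absent on the left, and the C8-C9 bond is gone. C9-C3 and C7-C5 each rise to a double bond, while C6-C7 and C5-C3 each drop to a single bond. The changed group sits on C7 on both sides, an atom at which two ring bonds change. On the left-hand side, C6 stands between C7 and C9, the carbon holding C8. On the right-hand side, C7 is bonded directly to C6, the carbon now holding C8.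

The four numbers rest on the structures optimised at B3LYP-D3(BJ)/def2-SVP, on which the harmonic frequencies are computed at the same level; what is compared throughout is the reaction energy at B3LYP-D3(BJ)/def2-SVP in the gas phase; two reaction energies within 1.0 kcal/mol of each other are too close to call; otherwise the more negative one is named as the lower; either member's reaction energy is a difference between the reactant and the product, each at its lowest located minimum: right-hand side less left-hand side; the conditions behind a free energy are an ideal gas at 1 atm for each molecule, and 298.15 K. The reaction energies in electronic energy are -6.8 kcal/mol (the 3,5-difluorophenyl member) and -6.7 kcal/mol (the 4-fluorophenyl member); neither is named as the lower, since 0.1 kcal/mol is too close to call. For the reaction energy in free energy the calculation returns -5.3 kcal/mol for the 3,5-difluorophenyl member and -6.7 kcal/mol for the 4-fluorophenyl member: a difference of 1.4 kcal/mol, and the 4-fluorophenyl member lies lower. Run the 4-fluorophenyl member's reaction forwards and the 3,5-difluorophenyl member's backwards, on paper: the energy of that exchange is the 4-fluorophenyl member's reaction energy less the 3,5-difluorophenyl member's. The step from electronic energy to free energy changes the reaction energy of the 3,5-difluorophenyl member by +1.5 kcal/mol and that of the 4-fluorophenyl member by 0.0 kcal/mol: the difference goes from +0.1 kcal/mol to -1.4 kcal/mol, a change of 1.5 kcal/mol. From 121 reactions of this class 126 pairs were formed and counted: by size, reaction energies shift by 0.8 kcal/mol in the median and differences change by 0.4 kcal/mol; eight in ten differences change by no more than 1.1 kcal/mol; 60 pairs can be ranked in electronic energy, and in free energy the ranking is unchanged in 49, reversed in none and lost, as too close, in 11; this pair was itself counted. On a further pair from this class, take the difference in free energy to be its value in electronic energy: within 1.1 kcal/mol of that value eight times out of ten; the lower member stays the lower in 49 of 60 pairs that can be ranked; the 0.4 kcal/mol of a difference compares with 0.8 kcal/mol for a reaction energy on its own: at least double; whether the harmonic treatment is right in itself, these counts do not say. This pair's own difference changes by 1.5 kcal/mol between the two settings, outside the rule's 1.1 kcal/mol; no ranking can be given in electronic energy; in free energy the 4-fluorophenyl member is the lower.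

How often such an estimate holds was counted on some computed cases of the class; for further cases it may hold less often.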